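The forecaster's first thought went to the carbon that bears the chlorine: `O(c1ccc(C)cc1)[C@H]1C[C@H](n2cc(Cn3c4nc(N)n[c:7](c4cc3)[Cl:5])nn2)O[C@@H]1COc1ccc(cc1)C.c1cc[n-:8]c1>>[C@@H]1(C[C@H](Oc2ccc(C)cc2)[C@H](O1)COc1ccc(cc1)C)n1nnc(Cn2ccc3c2nc(n[c:7]3-[n:8]2cccc2)N)c1.[Cl-:5]`.

What happens here is an attack by an anionic nucleophile on a halogen-bearing aromatic carbon.

What could help an attack on that carbon, and what could hinder it? The forecaster reasoned that the ring nitrogens around C7 would take up negative charge during the attack. It reasoned that the amino group and the fused five-membered ring would donate into the pyrimidine ring and leave C7 a weaker electrophile. The pyrrolide was thought to be only a moderate nucleophile with its charge spread around its ring. The forecaster expected the two partners to bind firmly to each other, and it reasoned that much of this binding would be given up in the approach to C7. The forecaster judged chloride a good leaving group in the gas phase. From these points the forecaster concluded on a figure for the barrier.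

What about the two changing bonds at the saddle point? The forecaster reasoned that a weak nucleophile and a deactivated ring would call for a well-formed C7-N8 bond there. It expected C7-Cl5 to be moderately stretched, with chloride beginning to depart and the ring carrying much of the charge.

Before any of this can be tested, the origin of the numbers has to be known. Behind the geometries and energies stands OrbMol v2, which is a neural network potential. Gas-phase electronic energy is meant, counted from the two partners' complex.

How high does the barrier lie? The calculation gives a barrier of 9.9 kcal/mol. The blind forecast of 15.0 kcal/mol for the barrier ended up 5.1 kcal/mol too high. One conformer and arrangement of the partners was followed, and a lower one is not ruled out.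

And how much energy separates the two sides? The step comes with a reaction energy of -55.0 kcal/mol, between the minima at either end, where the products stay together as one complex.

What can be said of the charge and of the bonds themselves? GFN2-xTB yielded charges and Wiberg bond orders.

In which direction has charge moved between the partners? The pyrrolide has given up electron density at the transition state, and the substrate has taken up electron density at the saddle point.

Now the new bond. In the reactant C7 carries the chlorine and N8 belongs to the pyrrolide. The transition state has a bond order of 0.27 for C7-N8 at the saddle and C7-N8 at 2.21 Å in the transition state. The forecast of 1.85 Å for C7-N8 came out 0.36 Å too short. The product has C7-N8 of length 1.41 Å at the end of the path.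

What of the bond that breaks? The reactant has C7-Cl5 of length 1.74 Å at the path's start. The computed saddle point has a bond order of 0.93 for C7-Cl5 at the saddle and C7-Cl5 at 1.75 Å at the transition state. The guess of 2.05 Å for C7-Cl5 proved 0.30 Å too long. The potential stands in for ωB97M-V in def2-TZVPD. One shift fitted to DFT on related steps lowered the energy of the saddle point by three tenths of a kcal/mol.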